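`C/[CH:2]=[CH:8]/[CH2:4][CH2:7]/[CH:6]=[CH:3]/C1CC1`

Two bonds define this step: C2-C3 forms and C4-C7 breaks. The starting material is `C/[CH:2]=[CH:8]/[CH2:4][CH2:7]/[CH:6]=[CH:3]/C1CC1`, an open chain in which C4 and C7 are the two methylene carbons that link the two alkene units. C2 carries a methyl group and C3 carries a cyclopropyl ring. In the drawn structures C2-C8 drops to a single bond and C6-C3 drops to a single bond, while C8-C4 rises to a double bond and C7-C6 rises to a double bond. The product is `C[C@H:2]([CH:8]=[CH2:4])[C@@H:3](C1CC1)[CH:6]=[CH2:7]`, with two vinyl groups and two new stereocentres at C2 and C3.

What shape does the saddle point take? The reacting atoms C2, C8, C4, C7, C6 and C3 form a ring of six atoms, and the calculation finds it as a boat.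

How high is the barrier, and which number is meant by that word? A convention has to come before any answer: energies are given in electronic energy at ωB97M-V/def2-TZVP//B3LYP-D3(BJ)/def2-SVP in the gas phase, unless something else is named, and a barrier is counted from the reactant at its lowest located minimum. For this saddle point the computed result is a barrier in electronic energy above the reactant at its lowest located minimum at ωB97M-V/def2-TZVP//B3LYP-D3(BJ)/def2-SVP in the gas phase that comes to 49.8 kcal/mol.

What does the zero-point energy do to this number? As for the vibrations of both structures, going from electronic energy to electronic energy with zero-point energy at B3LYP-D3(BJ)/def2-SVP in the gas phase lowers the barrier, counted from the reactant at its lowest located minimum, by 1.5 kcal/mol. The corresponding value is a barrier in electronic energy with zero-point energy above the reactant at its lowest located minimum at ωB97M-V/def2-TZVP//B3LYP-D3(BJ)/def2-SVP in the gas phase that comes to 48.2 kcal/mol.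

What comes next on the way to a thermal quantity? The enthalpy of activation is the difference in enthalpy between the saddle point and the reactant, that is, the electronic energy difference with zero-point and thermal corrections added. On this point, going from electronic energy to enthalpy at B3LYP-D3(BJ)/def2-SVP in the gas phase lowers the barrier, counted from the reactant at its lowest located minimum, by 2.0 kcal/mol. The optimised structures yield a barrier in enthalpy above the reactant at its lowest located minimum at ωB97M-V/def2-TZVP//B3LYP-D3(BJ)/def2-SVP in the gas phase that comes to 47.8 kcal/mol.

And the free energy? With all modes taken as harmonic, going from electronic energy to free energy (harmonic, 1 atm) at B3LYP-D3(BJ)/def2-SVP in the gas phase moves the barrier, counted from the reactant at its lowest located minimum, by 0.4 kcal/mol, which counts as about the same. This leaves a barrier in free energy (harmonic, 1 atm) above the reactant at its lowest located minimum at ωB97M-V/def2-TZVP//B3LYP-D3(BJ)/def2-SVP in the gas phase that comes to 50.2 kcal/mol.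

Does the standard state matter for a step with one reactant and one product? At the other standard state the calculation has a barrier in free energy (harmonic, 1 M) above the reactant at its lowest located minimum at ωB97M-V/def2-TZVP//B3LYP-D3(BJ)/def2-SVP in the gas phase that comes to 50.2 kcal/mol.

What do other levels of theory make of the same geometries? Side by side, on the geometries optimised at B3LYP-D3(BJ)/def2-SVP, the saddle point's and those of the minima on both sides, the barrier in electronic energy above the reactant at its lowest located minimum in the gas phase comes to 42.3 kcal/mol at B3LYP-D3(BJ)/def2-SVP, 42.8 kcal/mol at B3LYP-D3(BJ)/6-31G(d), 48.8 kcal/mol at M06-2X/6-31G(d) and 49.8 kcal/mol at ωB97M-V/def2-TZVP. Against the level of the geometry, going from B3LYP-D3(BJ)/def2-SVP to B3LYP-D3(BJ)/6-31G(d)//B3LYP-D3(BJ)/def2-SVP, in electronic energy in the gas phase, moves the barrier, counted from the reactant at its lowest located minimum, by 0.5 kcal/mol, which counts as about the same. For the other functional, going from B3LYP-D3(BJ)/def2-SVP to M06-2X/6-31G(d)//B3LYP-D3(BJ)/def2-SVP, in electronic energy in the gas phase, raises the barrier, counted from the reactant at its lowest located minimum, by 6.5 kcal/mol.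

One question is left: what does the treatment of the low modes do to the free energy? Handled in that way, the step has a barrier in free energy (low modes after Grimme, 1 atm) above the reactant at its lowest located minimum at ωB97M-V/def2-TZVP//B3LYP-D3(BJ)/def2-SVP in the gas phase that comes to 49.4 kcal/mol.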